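`C[N+:9](C)([O-:8])[CH2:1][CH2:6]C(F)(F)C(F)(F)F`

The one position that varies in this series is C6, and eight groups are tried on it: pentafluoroethyl, cyanomethyl, dimethylcarbamoyl, isobutyl, trifluoroacetyl, cyclopropyl, formyl and acetyl(methyl)amino. The rest of the reactant is the same in every member. A chain of two carbons, C6 and C1, links the varied group to N9. N9 bears two methyl groups, a formal positive charge and O8, and O8 carries a formal negative charge. The pentafluoroethyl member can stand as the model: `C[N+:9](C)([O-:8])[CH2:1][CH2:6]C(F)(F)C(F)(F)F>>C[N:9](C)[OH:8].FC(F)(F)C(F)(F)[CH:6]=[CH2:1]`. The same atoms react in all eight members. One bond forms, H6-O8. Two bonds break, H6-C6 and C1-N9. C6-C1 rises to a double bond. In every member O8 takes up H6 and N9 leaves C1. C6 carries two hydrogens in the reactant, H6 and one other, and it keeps that other hydrogen in the alkene. One product is the same throughout, `C[N:9](C)[OH:8]`, with O8 now bearing the former H6 and with N9 bonded to O8 and the two methyl groups. The other product is an alkene with the varied group on C6 and a methylene end at C1, such as `C=CC(F)(F)C(F)(F)F` or `C=CC=O`. Both products are neutral as drawn, and the formal charges on N9 and O8 are gone.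

What differs sits directly on C6, the carbon that loses H6, and C6 is in turn bonded to C1, the carbon that loses N9. Read by the attached atom, the members fall into four sorts as drawn. Three have a carbonyl carbon on C6: dimethylcarbamoyl `CN(C)C(=O)[CH2:6][CH2:1][N+:9](C)(C)[O-:8]`, trifluoroacetyl `C[N+:9](C)([O-:8])[CH2:1][CH2:6]C(=O)C(F)(F)F` and formyl `C[N+:9](C)([O-:8])[CH2:1][CH2:6]C=O`. In these three the carbonyl carbon bears, in turn, a dimethylamino nitrogen, a trifluoromethyl group and a hydrogen. Pentafluoroethyl `C[N+:9](C)([O-:8])[CH2:1][CH2:6]C(F)(F)C(F)(F)F` has on C6 a carbon with two fluorines, and a trifluoromethyl group lies beyond it. Three others have on C6 a carbon without fluorine or oxygen. In cyanomethyl `C[N+:9](C)([O-:8])[CH2:1][CH2:6]CC#N` a methylene separates C6 from the cyano group. In isobutyl `CC(C)C[CH2:6][CH2:1][N+:9](C)(C)[O-:8]` a methylene separates C6 from a branched carbon with two methyl groups. In cyclopropyl `C[N+:9](C)([O-:8])[CH2:1][CH2:6]C1CC1` C6 is bonded directly to a ring carbon. The remaining member, acetyl(methyl)amino `CC(=O)N(C)[CH2:6][CH2:1][N+:9](C)(C)[O-:8]`, alone puts a nitrogen on C6, and that nitrogen bears a methyl group and an acetyl group.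

Several questions are open. How does the charge on C6 differ across these groups before any bond has changed? How high is each barrier, and does it go with that charge? Does a line drawn through seven members carry over to the eighth, whose attached atom differs from all the others? And at the transition state, how far has the loss of N9 come beside the passage of H6?

The charge comes up at once, so its convention belongs here. By bond order is meant the Wiberg bond order in the IAO basis, by charge the IAO charge, at B3LYP-D3(BJ)/def2-SVP. Look now at C6 with each group in place. In rising order of the charge on C6 at the reactant end of the path: the trifluoroacetyl member, -0.32 e, and the dimethylcarbamoyl member, -0.31 e, and the formyl member, -0.31 e, and the pentafluoroethyl member, -0.30 e, about the same; the cyanomethyl member, -0.25 e, and the isobutyl member, -0.25 e, about the same; the cyclopropyl member, -0.22 e; the acetyl(methyl)amino member, -0.14 e.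

To set barriers beside these charges, the energies need their own convention. The level is ωB97M-V/def2-TZVP//B3LYP-D3(BJ)/def2-SVP in the gas phase and the energies are given in electronic energy, unless something else is named; a barrier is counted from the reactant at its lowest located minimum. With the charges in view, the relation between the two quantities can be stated for these eight members. Across the series the barrier in electronic energy above the reactant at its lowest located minimum at ωB97M-V/def2-TZVP//B3LYP-D3(BJ)/def2-SVP in the gas phase goes up as the charge on C6 at the reactant end of the path goes up. In figures, a line through the 8 members gives the barrier in electronic energy above the reactant at its lowest located minimum at ωB97M-V/def2-TZVP//B3LYP-D3(BJ)/def2-SVP in the gas phase a slope of 111.1 kcal/mol per e against the charge on C6 at the reactant end of the path, with r squared 0.73 and a scatter of 3.9 kcal/mol.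

A line through a group of members invites a test on one of them. The acetyl(methyl)amino member, with its nitrogen on C6, is the one to try, and the question is where the other seven place it. A line against the charge on C6 at the reactant end of the path that was fitted without the acetyl(methyl)amino member puts the barrier in electronic energy above the reactant at its lowest located minimum at ωB97M-V/def2-TZVP//B3LYP-D3(BJ)/def2-SVP in the gas phase of that member at 46.0 kcal/mol, which came out 16.0 kcal/mol too high.

Now the barriers themselves, taken in pairs that reach across the sorts as drawn. A first pair sets the fluorinated chain beside the chain with the cyano group: the barrier in electronic energy above the reactant at its lowest located minimum at ωB97M-V/def2-TZVP//B3LYP-D3(BJ)/def2-SVP in the gas phase for the pentafluoroethyl member, 19.6 kcal/mol, is lower than that for the cyanomethyl member, 25.6 kcal/mol. A second pair sets a branched alkyl group beside a carbonyl group with a trifluoromethyl group on it: the barrier in electronic energy above the reactant at its lowest located minimum at ωB97M-V/def2-TZVP//B3LYP-D3(BJ)/def2-SVP in the gas phase for the isobutyl member, 28.8 kcal/mol, is higher than that for the trifluoroacetyl member, 11.8 kcal/mol. A third pair sets the ring beside the formyl group: the barrier in electronic energy above the reactant at its lowest located minimum at ωB97M-V/def2-TZVP//B3LYP-D3(BJ)/def2-SVP in the gas phase for the cyclopropyl member, 29.3 kcal/mol, is higher than that for the formyl member, 10.8 kcal/mol. For the remaining carbonyl group the calculation arrives at a 16.5 kcal/mol barrier in electronic energy above the reactant at its lowest located minimum at ωB97M-V/def2-TZVP//B3LYP-D3(BJ)/def2-SVP in the gas phase for the dimethylcarbamoyl member. For the group attached through nitrogen, the test member, the computed figure is a 30.0 kcal/mol barrier in electronic energy above the reactant at its lowest located minimum at ωB97M-V/def2-TZVP//B3LYP-D3(BJ)/def2-SVP in the gas phase for the acetyl(methyl)amino member. Between them the eight members show a range of 19.2 kcal/mol between the lowest and the highest value of the barrier in electronic energy above the reactant at its lowest located minimum at ωB97M-V/def2-TZVP//B3LYP-D3(BJ)/def2-SVP in the gas phase in the series.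

The charge in the reactant is one end of the path. What does C6 carry at the transition state, where H6 is in passage and N9 is on its way off C1? In rising order of the charge on C6 at the transition state: the dimethylcarbamoyl member, -0.43 e; the formyl member, -0.40 e, and the pentafluoroethyl member, -0.40 e, and the trifluoroacetyl member, -0.40 e, about the same; the cyanomethyl member, -0.31 e, and the cyclopropyl member, -0.29 e, and the isobutyl member, -0.29 e, about the same; the acetyl(methyl)amino member, -0.22 e. Does the charge on C6 at the transition state go along with the barrier? Among the eight members, in nineteen of the twenty-one pairs that differ in both, the lower barrier in electronic energy above the reactant at its lowest located minimum at ωB97M-V/def2-TZVP//B3LYP-D3(BJ)/def2-SVP in the gas phase goes with the more negative charge on C6 at the transition state, in the other two with the less negative; in four further pairs the barrier differs though that charge does not.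

Now the bonds themselves, member by member. Where does C1-N9 stand in the members with a carbonyl carbon on C6? The transition state of the trifluoroacetyl member is early, and C1-N9 stands at 13% of its change in bond order at the transition state of the trifluoroacetyl member. At the transition state of the trifluoroacetyl member, C1-N9 is less advanced than H6-C6, while H6-C6 and H6-O8 are about equally far along at the transition state of the trifluoroacetyl member. The same structure carries 0.23 e on N9 at the transition state of the trifluoroacetyl member. Turning to the formyl group, the transition state of the formyl member is early, and C1-N9 stands at 14% of its change in bond order at the transition state of the formyl member. At the transition state of the formyl member, H6-C6 is further along than C1-N9. The dimethylcarbamoyl group gives a different position on the path: the transition state of the dimethylcarbamoyl member is central, and C1-N9 stands at 22% of its change in bond order at the transition state of the dimethylcarbamoyl member. At the transition state of the dimethylcarbamoyl member, H6-C6 is further along than C1-N9. How close has H6 come to O8 in this structure? The optimised geometry has H6-O8 measuring 1.17 Å at the transition state of the dimethylcarbamoyl member.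

And the one group attached through a fluorinated carbon? C1-N9 stands at 38% of its change in bond order at the transition state of the pentafluoroethyl member, and H6-C6 is further along than C1-N9 at the transition state of the pentafluoroethyl member. Its geometry has H6-O8 measuring 1.18 Å at the transition state of the pentafluoroethyl member.

What of the three groups attached through a carbon without fluorine or oxygen? With the cyano group one methylene away, C1-N9 stands at 48% of its change in bond order at the transition state of the cyanomethyl member, and H6-C6 and H6-O8 are about equally far along at the transition state of the cyanomethyl member. The isobutyl group brings 0.12 e on N9 at the transition state of the isobutyl member, a figure to read beside the one for N9 in the trifluoroacetyl member. In this isobutyl structure, C1-N9 stands at 55% of its change in bond order at the transition state of the isobutyl member, and C1-N9 and H6-C6 are about equally far along at the transition state of the isobutyl member. For the ring on C6, C1-N9 stands at 54% of its change in bond order at the transition state of the cyclopropyl member, and at the transition state of the cyclopropyl member, H6-O8, H6-C6 and C1-N9 are about equally far along.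

There remains the member with nitrogen on C6. C1-N9 stands at 49% of its change in bond order at the transition state of the acetyl(methyl)amino member, and H6-C6 and H6-O8 are about equally far along at the transition state of the acetyl(methyl)amino member. Does the share of its change in bond order that C1-N9 has made go along with the barrier? Among the eight members, in twenty-three of the twenty-four pairs that differ in both, the lower barrier in electronic energy above the reactant at its lowest located minimum at ωB97M-V/def2-TZVP//B3LYP-D3(BJ)/def2-SVP in the gas phase goes with the smaller share of its change in bond order that C1-N9 has made at the transition state, in the other one with the larger; in one further pair the barrier differs though that share does not.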